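Begin with what stays the same in both reactions. The substrate is `c1c2n(CC)c(C(F)(F)F)nc2cc([c:8]1[Cl:7])Cl`, a fused ring system with two chlorines on its benzene ring, an ethyl group on one ring nitrogen and a trifluoromethyl group on the carbon between the two ring nitrogens. Here is the pyrrolide reaction as drawn: `CCn1c(nc2cc([c:8]([Cl:7])cc12)Cl)C(F)(F)F.[n-:2]1cccc1>>c1c2c(n(CC)c(C(F)(F)F)n2)c[c:8](c1Cl)-[n:2]1cccc1.[Cl-:7]`. And here is the pyrazolide reaction: `Clc1[c:8]([Cl:7])cc2c(nc(n2CC)C(F)(F)F)c1.c1[n-:2]ncc1>>c1[n:2](ncc1)-[c:8]1cc2n(c(C(F)(F)F)nc2cc1Cl)CC.[Cl-:7]`. In each of them you can read the same bond changes off the drawing: C8-N2 forms, C8-Cl7 breaks, and chloride leaves. Each step is an attack of an anion on an aromatic carbon that bears a halogen.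

What has changed, then? Only the partner. The pyrrolide, `[n-:2]1cccc1`, has one nitrogen in its five-membered ring, N2, alongside four carbons. The pyrazolide, `n1[n-:2]ccc1`, has two ring nitrogens, and one neighbour of N2 is a nitrogen where the pyrrolide has a carbon. Of the reacting atoms, N2 is the one that this change touches, while C8 and Cl7 belong to the part both reactions share.

You now have some questions to put. What does this one swap do to the barrier? Does the forming bond look different at the transition state? Does the breaking bond? And how do the two reaction energies compare?

A word on the calculation: energies are gas-phase electronic energy, measured from the partners' complex. Behind both energies and geometries stands OrbMol v2, which is a neural network potential.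

How high is each barrier? Going from the pyrazolide member to the pyrrolide member lowers the barrier by 11.1 kcal/mol, from 26.0 kcal/mol to 14.9 kcal/mol. Just one starting arrangement and conformer of the partners was followed.

Now look at each transition state. The swap sits right beside N2. The bond to ask about next is therefore the one N2 is making, and you want its length in each member. C8-N2 at the transition state of the pyrazolide member, 1.88 Å, is shorter than that bond at the transition state of the pyrrolide member, 1.96 Å.

And what about the bond to chlorine, on the other side of C8? C8-Cl7 at the transition state of the pyrazolide member, 1.80 Å, and that bond at the transition state of the pyrrolide member, 1.78 Å, are about the same.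

One comparison remains, between the reactants and the products of each member. How do the two compare? The reaction energy between the minima at either end, where the products lie together as one complex for the pyrazolide member, -32.3 kcal/mol, is higher than that for the pyrrolide member, -45.9 kcal/mol. The potential imitates ωB97M-V with def2-TZVPD. A correction fitted to DFT on steps of this kind lowered the energy of the saddle point by three tenths of a kcal/mol.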